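`CC[C@@:6]1(c2ccc(Cl)cc2)[CH2:8][C:3](=O)[O:5]1`

Here are the bonds you have to track, C8-C3, C6-O5, C8-C6 and O5-C3, on the reaction as drawn: `CC[C@@:6]1(c2ccc(Cl)cc2)[CH2:8][C:3](=O)[O:5]1>>CC[C:6](c1ccc(Cl)cc1)=[CH2:8].O=[C:3]=[O:5]`. What stands on the left? You have `CC[C@@]1(c2ccc(Cl)cc2)CC(=O)O1`, a beta-lactone: a four-membered ring of three carbons and one oxygen. And on the right? Two molecules, the alkene `C=C(CC)c1ccc(Cl)cc1` and carbon dioxide, `O=C=O`. As drawn, from left to right, this step is a loss of carbon dioxide from a beta-lactone ([2+2] cycloreversion to an alkene).

Now walk round the ring with me, atom by atom. Start at O5, the ring oxygen, which is bonded to C3 and to C6. C3 is the carbonyl carbon: it carries a doubly bonded oxygen outside the ring, in addition to O5 and C8. C8 is a methylene group with two hydrogens, lying between C3 and C6. C6 is the fourth ring atom and the substituted one: it bears an ethyl group and a chlorophenyl group, with the chlorine para to C6, in addition to its bonds to O5 and C8. With four different neighbours, C6 is a stereocentre in the reactant.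

What has to happen to these atoms? Two bonds break: C8-C3 and C6-O5. You will notice that these two have no atom in common: C8-C3 joins two carbons, and C6-O5 joins a carbon and an oxygen. No new link appears between atoms that were apart. The other two ring bonds change instead: C8-C6 rises to a double bond, and O5-C3 rises to a double bond.

Where do the atoms end up? C3 departs with O5 and its carbonyl oxygen, and those three atoms are the carbon dioxide. C6 and C8 stay with the rest of the molecule as the alkene. C8 is a methylene end there, with its two hydrogens and a double bond to C6. C6 keeps the ethyl group and the chlorophenyl group, has three neighbours, and is a stereocentre no longer.

Which groups sit at the reacting atoms, then? Both carbon substituents stand on C6, while C8 and C3 carry none outside the ring. How far along its path does the saddle point of this step lie, and where does that stand among steps of its kind?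

Energies are electronic, at B3LYP-D3(BJ)/def2-SVP in the gas phase, counted from the minimum at the reactant end of the path; how far a bond has come means the share made of its change in Wiberg bond order between the path's two ends. The step has a barrier of 27.7 kcal/mol and a reaction energy of -16.9 kcal/mol. The saddle point has C8-C3 at 1.70 Å (bond order 0.67) and C6-O5 at 2.29 Å (bond order 0.13). On the mean the two breaking bonds have come 57% of their way at the saddle point; the 142 steps of its class computed alike show a median of 59%, eight of ten between 57% and 60%: this step lies at the lower edge of that span, within a point of its end. Halved at the median of their reaction energies, -14.7 kcal/mol, these steps show a median of 59% at the saddle points of the more downhill half and of 59% in the other half: within a point of each other: in this class the two halves do not part; this step is of the more downhill half. Its class beside two others computed alike, in the order of their median reaction energies; each gives that median and the median of how far the bonds have come at the saddle points: a loss of carbon dioxide from a dioxazolone to an isocyanate (the Lossen type), 65 steps: -46.0 kcal/mol, 45%; this step's class, 142 steps: -14.7 kcal/mol, 59%; a [2+2] cycloreversion of a beta-lactam to an alkene and an isocyanate, 34 steps: +13.8 kcal/mol, 66%. Over the steps of this step's class the bond in C8-C3's place is the further along at the saddle point in 0 of every 100, the one in C6-O5's place in 98; in 2 the two are level or no call can be made; in this step C6-O5 is the further along. A next step of this step's class has 2 points to allow for around the class's median: eight of ten or more of its steps keep within that. B3LYP-D3(BJ)/def2-SVP puts this step's barrier too low: on the same geometries ωB97M-V/def2-TZVP gives 35.2 kcal/mol.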